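Bonds to sort out in `[CH2:7]=[N+:1]=[N-:2].CS[C:4](C)=[CH2:6]>>CS[C@@:4]1(C)[N:2]=[N:1][CH2:7][CH2:6]1`: C7-C6 forms and N2-C4 forms. No bond breaks as drawn; C7-N1 drops to a single bond and C6-C4 drops to a single bond.

Now the reactants, atom by atom. One of them, `[CH2:7]=[N+:1]=[N-:2]`, is a three-atom chain. C7 is a methylene carbon, double-bonded to N1, which carries the formal plus charge, and N1 is double-bonded to the terminal N2, which carries the formal minus charge. The other, `[CH2:6]=[C:4](C)SC`, is an alkene. C6 is its terminal methylene carbon, and C4, at the other end of the double bond, carries a methyl group and a methylthio group, with the sulfur attached directly to C4. The sulfur is no reacting atom here, and neither methyl group takes part either.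

Next, match up the ends. The chain offers C7 and N2, and the alkene offers C6 and C4. As drawn, C7 pairs with C6 and N2 pairs with C4, so the methylene carbon of the chain meets the methylene carbon of the alkene, and the terminal nitrogen meets the sulfur-bearing carbon. Those two links close a ring: C4, N2, N1, C7, C6 and back to C4, five ring atoms in `CS[C@:4]1(C)[CH2:6][CH2:7][N:1]=[N:2]1`. N1 takes on no new bond and keeps C7 and N2 as its neighbours. N1-N2 is drawn double on both sides of the arrow. The formal charges are gone from the drawn product. C6 and C7 are now adjacent ring methylene carbons. C4 has four different neighbours, namely the methyl carbon, the sulfur, N2 and C6, which makes it a stereocentre, drawn as one enantiomer.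

All of this is one step with one saddle point, where the reacting atoms form a ring of five atoms. How high is that saddle point?

Each number in a solvent rests on single points at the gas-phase geometries, in electronic energy at B3LYP-D3(BJ)/def2-SVP, and is set against the gas phase; the barrier is counted from the complex of the two partners; up to 0.5 kcal/mol counts as about the same. For this step the calculation gives a barrier of 18.6 kcal/mol in the gas phase. In acetonitrile the conductor-like model lowers the barrier by 0.3 kcal/mol and SMD lowers it by 1.0 kcal/mol: the first counts as about the same as in the gas phase. In toluene the conductor-like model lowers the barrier by 0.1 kcal/mol and SMD lowers it by 0.9 kcal/mol: the first counts as about the same as in the gas phase. In the conductor-like model the barrier comes out about the same in acetonitrile and in toluene: 0.2 kcal/mol apart. The charges are IAO charges. The labelled atoms are C7, N1 and N2 of the three-atom chain and C4 and C6 of the alkene; at them C7-C6 and N2-C4 form, while C7-N1 and C6-C4 each drop to a single bond. At the transition state the labelled atoms bear 0.26 e less charge, signs aside, than at the reactant end of the path. In every 100 steps computed alike whose labelled atoms bear over 0.10 e less charge, signs aside, at the transition state, acetonitrile in the conductor-like model lowers the barrier in 31, raises it in 33 and leaves it about the same in 36: this step belongs to the 36 with about the same barrier; in SMD acetonitrile lowers this step's barrier.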